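`C/[N+:3]([CH2-:1])=[CH:7]/C#N.CO/[CH:8]=[CH:9]/C`

I start with the drawing. On the left, C7 carries a cyano group and is bonded to N3. N3 carries a formal plus charge and a methyl group, and it links to C1, a methylene end with a formal minus charge. The other molecule is an alkene: C8 carries a methoxy group and C9 carries a methyl group. Here is the step: `C/[N+:3]([CH2-:1])=[CH:7]/C#N.CO/[CH:8]=[CH:9]/C>>CO[C@H:8]1[C@H:7](C#N)[N:3](C)[CH2:1][C@@H:9]1C`.

The step drawn here, read from left to right, is a 1,3-dipolar cycloaddition of an azomethine ylide to an alkene.

I read the new connections off the labels. C7 meets C8 and C1 meets C9, so C7-C8 and C1-C9 are the two bonds that form. C8-C9 drops to a single bond, and so does N3-C7. The product as drawn holds a five-membered ring. In it, C7 with its cyano group stands next to C8 with its methoxy group. N3 is neutral there, and so is C1.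

Now the transition state. It has the exo shape. It and the minima on both sides were optimised at B3LYP-D3(BJ)/def2-SVP in the gas phase. Every other level here is a single point on those structures. That leaves me with three questions. What does each other level do to the barrier? How high is the barrier at each level? What happens if I count from the complex of the two partners?

What follows is electronic energy at B3LYP-D3(BJ)/def2-SVP in the gas phase wherever nothing else is named, with each barrier counted from the separated molecules.

I take the shifts one at a time. I begin with the level that shares its basis set with the geometry's own level. Going from B3LYP-D3(BJ)/def2-SVP to B3LYP/def2-SVP//B3LYP-D3(BJ)/def2-SVP, in electronic energy in the gas phase, raises the barrier, counted from the separated molecules, by 9.8 kcal/mol. Now the remaining level. Going from B3LYP-D3(BJ)/def2-SVP to PBE0-D3(BJ)/def2-TZVP//B3LYP-D3(BJ)/def2-SVP, in electronic energy in the gas phase, raises the barrier, counted from the separated molecules, by 2.1 kcal/mol.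

Next I want the barriers themselves, in that same order. The calculation gives a 9.9 kcal/mol barrier in electronic energy above the separated molecules at B3LYP/def2-SVP//B3LYP-D3(BJ)/def2-SVP in the gas phase. For the remaining level I note a 2.2 kcal/mol barrier in electronic energy above the separated molecules at PBE0-D3(BJ)/def2-TZVP//B3LYP-D3(BJ)/def2-SVP in the gas phase. The geometry's own level stands at a 0.1 kcal/mol barrier in electronic energy above the separated molecules at B3LYP-D3(BJ)/def2-SVP in the gas phase.

I turn to the other starting point. From the complex, I write down a 7.6 kcal/mol barrier in electronic energy above the complex of the two partners at B3LYP-D3(BJ)/def2-SVP in the gas phase. Counted from the complex of the two partners the barrier in electronic energy at B3LYP-D3(BJ)/def2-SVP in the gas phase is 7.5 kcal/mol higher than counted from the separated molecules. The depth of the complex is no sharp number here: in a double-zeta basis close partners borrow each other's basis functions, and that lowers both the complex and the transition state by a few kcal/mol against the separated molecules.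

One thing remains: the energy of the whole step, from the open-chain molecules to the ring. I keep the same order of levels and start with a -45.8 kcal/mol reaction energy in electronic energy between the separate, relaxed molecules of the two sides at B3LYP/def2-SVP//B3LYP-D3(BJ)/def2-SVP in the gas phase. The remaining level comes to a -58.2 kcal/mol reaction energy in electronic energy between the separate, relaxed molecules of the two sides at PBE0-D3(BJ)/def2-TZVP//B3LYP-D3(BJ)/def2-SVP in the gas phase. The geometry's own level closes the list with a -53.4 kcal/mol reaction energy in electronic energy between the separate, relaxed molecules of the two sides at B3LYP-D3(BJ)/def2-SVP in the gas phase. Endo and exo go by the alkene's methyl group here, and not by its ether group.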